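Here is the reaction as drawn, and your eye goes to the groups on its reacting atoms: `C[C:5](Cl)=[C:4]=O.CC(C)[CH:8]=[C:2]=O>>CC(C)[C@H:8]1[C:4](=O)[C@@:5](C)(Cl)[C:2]1=O`. As drawn, from left to right, this step is a [2+2] cycloaddition of two ketenes to a cyclobutane-1,3-dione. What do you see on `C[C:5](Cl)=[C:4]=O`? C5 carries a methyl group and a chlorine atom, and a double bond links it to C4, the carbon that bears the oxygen of this ketene. And on `CC(C)[CH:8]=[C:2]=O`? C8 carries an isopropyl group and one hydrogen, and a double bond links it to C2, the carbon that bears the oxygen of this partner. Which bonds change? C5-C2 forms, and C4-C8 forms. C5-C4 drops to a single bond, and C8-C2 likewise drops to a single bond. What is new in `CC(C)[C@H:8]1[C:4](=O)[C@@:5](C)(Cl)[C:2]1=O`? A four-membered ring runs through C8, C4, C5 and C2, with the carbonyl carbons C4 and C2 opposite each other. C5 now bears its methyl group and chlorine atom beside two ring bonds, and C8 bears its isopropyl group and hydrogen beside two ring bonds. The drawing fixes the configuration at C5 and at C8. Counted from the separated molecules: electronic energies, gas phase, geometries from B3LYP-D3(BJ)/def2-SVP throughout. At B3LYP-D3(BJ)/def2-SVP this step's barrier is 14.9 kcal/mol, at B3LYP-D3(BJ)/def2-TZVP 17.8 kcal/mol: a move by +2.9 kcal/mol. Among the 50 steps of its class computed alike the median move is +3.1 kcal/mol; between +1.8 kcal/mol and +4.0 kcal/mol lie eight of ten: this step lies inside that span. For a next step computed alike expect the barrier at B3LYP-D3(BJ)/def2-TZVP within 1.3 kcal/mol of its barrier at B3LYP-D3(BJ)/def2-SVP plus the class's median: it held in eight of ten or more of these steps. Taken as it is, this step's barrier at B3LYP-D3(BJ)/def2-SVP misses the one at B3LYP-D3(BJ)/def2-TZVP by 2.9 kcal/mol; with the median added the sum reads 18.0 kcal/mol and misses by 0.2 kcal/mol: within the allowance. This step is one of the 50 steps counted.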